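`O[C:4](O)=[O:2].C[CH:3]=[CH2:6]`

Two hydroxyl groups sit on the carbonyl carbon C4 and a methyl group sits on the alkene carbon C3 in the reaction as drawn, `O[C:4](O)=[O:2].C[CH:3]=[CH2:6]>>C[C@H:3]1[C:4](O)(O)[O:2][CH2:6]1`. In this step, as in every member of its class, a carbon-carbon bond forms, a carbon-oxygen bond forms, a carbon-carbon double bond becomes a single bond and a carbon-oxygen double bond becomes a single bond; the members are steps that start from two molecules, all from a public data set and recomputed here. Of a structure only the changing bonds, and which of them have an atom in common, decide on membership; 10 non-hydrogen atoms is the largest member's size. The first reactant is carbonic acid, in which C4 carries O2 by a double bond and the two hydroxyl groups by single bonds, and has no hydrogen of its own. The second is propene, whose double bond joins C3, which holds the methyl group and one hydrogen, to C6, a terminal methylene carbon with two hydrogens. Both reactants are neutral as drawn, and neither contains a ring. Carbonic acid brings four non-hydrogen atoms and propene brings three, and the product holds all seven. C3-C4 forms between the methyl-bearing alkene carbon and the carbonyl carbon. C6-O2 forms between the methylene end and the carbonyl oxygen. C3-C6 drops to a single bond, and C4-O2 drops to a single bond. The product is an oxetane, a four-membered ring with O2 as its one oxygen. In it, C4 bears two hydroxyl groups beside its ring bonds, and C3 is a stereocentre, drawn as one enantiomer. Both barriers are electronic energies in the gas phase, counted from the separated molecules, on geometries from B3LYP-D3(BJ)/def2-SVP. The barrier of this step: 65.3 kcal/mol at M06-2X/def2-TZVP; 63.9 kcal/mol at ωB97M-V/def2-TZVP; the move, -1.4 kcal/mol. That move has a median of -1.5 kcal/mol in its class (193 steps computed alike) and runs from -2.3 kcal/mol to -0.9 kcal/mol in eight of ten: this step lies inside that span. The barrier at ωB97M-V/def2-TZVP of a next step computed alike is estimated by its barrier at M06-2X/def2-TZVP with the class's median added, give or take 0.8 kcal/mol: it held in eight of ten or more of these steps. Taken as it is, this step's barrier at M06-2X/def2-TZVP misses the one at ωB97M-V/def2-TZVP by 1.4 kcal/mol; with the median added the sum reads 63.8 kcal/mol and misses by 0.1 kcal/mol: within the allowance. This step is itself among the 193 steps counted.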